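The bonds that have to be made and broken are read off the labelled reaction `COC(=O)[c:3]1[n:10][n:6][cH:5][n:1][n:4]1.COC[C:9]#[CH:8]>>COC[C:9]1=[CH:8][C@@H:5]2[N:6]=[N:10][C@@:3]1(C(=O)OC)[N:4]=[N:1]2`. As drawn, from left to right, this step is a Diels-Alder reaction of an azine with an alkyne. The azine on the left is a tetrazine, a six-membered ring in which C3 and C5 are the only carbon atoms. Its four nitrogen atoms form two adjacent pairs, N10 with N6 and N4 with N1, and one pair stands on each side between C3 and C5. C3 carries a methyl ester group and C5 carries hydrogen. The second molecule is a terminal alkyne: C8 carries hydrogen and C9 carries a methoxymethyl group. C3-C9 and C5-C8 are the two new bonds, which join the ester-bearing ring carbon to the substituted alkyne carbon and the hydrogen-bearing ring carbon to the terminal alkyne carbon. As drawn, no bond breaks outright: each pair of atoms bonded on the left is bonded on the right as well. C3-N4, C3-N10, N1-C5 and N6-C5 each drop to a single bond. N4-N1 and N10-N6 each rise to a double bond. C9-C8, a triple bond on the left, is a double bond on the right. The product is one bicyclic molecule with C3 and C5 as its bridgeheads, linked by three bridges of two atoms each: N10 and N6, N4 and N1, C9 and C8. The drawing specifies the configuration at both bridgeheads. For both reaction energies the reactant side's energy is taken off the product side's: a difference between the separate, relaxed molecules of the two sides; throughout this class two molecules become one; energies, geometries and harmonic frequencies alike come from B3LYP-D3(BJ)/def2-SVP, gas phase; 298.15 K, every species an ideal gas at 1 atm; the entropy term means minus the temperature times the entropy of the product side less that of the reactant side, so lost entropy shows as a plus. This step has an electronic reaction energy of -47.6 kcal/mol; in free energy it stands at -28.6 kcal/mol: a correction of +19.0 kcal/mol. +16.7 kcal/mol is the entropy term by itself: two freely moving molecules have become one, which trades translation and rotation for vibration; zero-point energy and thermal enthalpy make up the other +2.3 kcal/mol of the correction. Whatever the class, over 30,148 computed steps in which two molecules become one, the largest with 28 non-hydrogen atoms, the correction has a median of +18.1 kcal/mol, and four in five lie between +16.0 kcal/mol and +19.8 kcal/mol; for a similar step of a class not counted here the rule by the count of molecules says: add 18.1 kcal/mol to its electronic reaction energy; margin 2.1 kcal/mol. The margin is too narrow for some kinds of joining, though, whose correction is only about 15 kcal/mol. The 182 steps counted for this class have their median correction at +17.7 kcal/mol, and four in five of the corrections lie between +15.7 kcal/mol and +19.3 kcal/mol; this step's own correction lies inside that range. The class's own rule puts the reaction energy in free energy of a further step of the class at its electronic reaction energy plus 17.7 kcal/mol, margin 2.0 kcal/mol, and at least four in five of the counted corrections lie that near the median; a margin here is on the correction alone, not on the reaction energy's own accuracy. Here the rule by the count of molecules yields -29.5 kcal/mol and the calculation -28.6 kcal/mol: a gap of 0.9 kcal/mol, inside that rule's margin of 2.1 kcal/mol. By the class's median, -47.6 kcal/mol plus 17.7 kcal/mol, the estimate for this step is -29.9 kcal/mol: a gap of 1.3 kcal/mol to the computed -28.6 kcal/mol, inside the class's margin of 2.0 kcal/mol; of the two the rule by the count of molecules lands nearer.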